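`Cl[B:7](Cl)[CH2:4]/[CH:3]=[CH:1]/c1ccc(Br)cc1>>Cl[B:7](Cl)[C@@H:1](c1ccc(Br)cc1)[CH:3]=[CH2:4]`

`N#CC/[CH:1]=[CH:3]/[CH2:4][B:7](Cl)Cl>>N#CC[C@H:1]([CH:3]=[CH2:4])[B:7](Cl)Cl`

Taken from left to right as drawn, each of the two reactions is a 1,3-borotropic shift of an allylboron compound.

The single change between the two structures is the group on C1: the 4-bromophenyl member carries a 4-bromophenyl group there, the cyanomethyl member a cyanomethyl group. On the left-hand side of each reaction, the boron atom B7, with its two chlorine atoms, is bonded to the methylene carbon C4; C4 is bonded to C3, and C3 is double-bonded to C1. On the right-hand side stands an isomer in which B7 is bonded to C1, and C3 and C4 form a terminal vinyl group. For both members, B7-C1 forms and B7-C4 is lost; in the same step, C4-C3 rises to a double bond and C3-C1 drops to a single bond. On each side the varied group is bonded directly to C1, an atom whose bonds change. In the 4-bromophenyl member a ring carbon is attached to C1, and the bromine stands further off, at the para position of that ring. In the cyanomethyl member a methylene carbon is attached to C1, and the cyano group is bonded to that methylene, two bonds from C1.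

Only the kind of energy changes; level and medium stay B3LYP-D3(BJ)/def2-SVP and the gas phase; a difference of 1.0 kcal/mol or less is too close to call; above that, the lower reaction energy is the more negative or less positive one; both reaction energies are defined alike: the difference between the reactant and the product, each at its lowest located minimum, with the left-hand side subtracted; the same structures, optimised at B3LYP-D3(BJ)/def2-SVP, are used for both kinds of energy, and the harmonic frequencies come from that level; the conditions behind a free energy are an ideal gas at 1 atm for each molecule, and 298.15 K. In electronic energy, 6.2 kcal/mol is computed as the reaction energy of the 4-bromophenyl member, 1.7 kcal/mol as that of the cyanomethyl member; the two differ by 4.5 kcal/mol, with the cyanomethyl member the lower. Taken in free energy, the reaction energy is 6.8 kcal/mol in the 4-bromophenyl member's case and 2.8 kcal/mol in the cyanomethyl member's; the difference comes to 4.0 kcal/mol, and the lower value belongs to the cyanomethyl member. Subtracting the 4-bromophenyl member's reaction energy from the cyanomethyl member's gives the energy of a formal exchange: the cyanomethyl member's reaction forwards, the 4-bromophenyl member's backwards. The shifts from electronic energy to free energy are +0.6 kcal/mol (the 4-bromophenyl member) and +1.1 kcal/mol (the cyanomethyl member); the difference reads -4.5 kcal/mol in electronic energy and -4.0 kcal/mol in free energy and so changes by 0.5 kcal/mol. For this class the count runs over 128 pairs, which draw on 93 reactions: 1.3 kcal/mol is the median size of a difference's change, 0.7 kcal/mol that of a reaction energy's shift; in eight pairs out of ten the change is 2.0 kcal/mol or less; of 103 pairs with a lower member in electronic energy, that member is still the lower in free energy in 96, the other one in none, and the call is too close in 7; this pair was itself counted for the class. For a pair of the class that was not counted, the difference in free energy can be put equal to the one in electronic energy, a rule that is off by 2.0 kcal/mol or less eight times out of ten; the lower member stays the lower in 96 of 103 pairs that can be ranked; single reaction energies are shifted no more than differences in this class: 0.7 kcal/mol against 1.3 kcal/mol in the median; what is measured is the change of the kind of energy, not the error of the harmonic treatment. This pair: a change of 0.5 kcal/mol in the difference, within the 2.0 kcal/mol that covers eight pairs in ten; in electronic energy as in free energy, the lower reaction energy belongs to the cyanomethyl member.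

How often such an estimate holds was counted on some computed cases of the class; for further cases it may hold less often.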